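`C[Si](C)(C)C[C@@H:4]1[CH:6]=[CH:7][CH2:5][O:3][S@:8]1=O`

Two bonds have to break, C4-S8 and C5-O3, in the step we have on the board: `C[Si](C)(C)C[C@@H:4]1[CH:6]=[CH:7][CH2:5][O:3][S@:8]1=O>>C[Si](C)(C)C/[CH:4]=[CH:6]\[CH:7]=[CH2:5].O=[S:8]=[O:3]`. Nothing is made between atoms that start apart; what we gain is bond order between neighbours. Let us walk round the ring as drawn: S8, O3, C5, C7, C6, C4 and back to S8, six members in all. C4 carries the trimethylsilylmethyl group, and S8 carries an oxygen outside the ring. Take away C4-S8 and C5-O3, and two fragments remain: a chain of four carbons and a sulfur with two oxygens. Along the chain, C4-C6 rises to a double bond, C7-C5 rises to a double bond, and C6-C7 drops to a single bond. On the sulfur side, O3-S8 rises to a double bond. The drawn stereocentres at C4 and S8 are gone in the products.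

The step drawn here, read from left to right, is a retro-hetero-Diels-Alder loss of sulfur dioxide from a sultine to a diene. At the saddle point the reacting atoms form a ring of six atoms, and the shape is endo.

Two questions now sit on the board. How high is that saddle point above the sultine? And when we keep the same geometries and change only the level, what happens to that number?

Before we write any energy, we fix the convention: barriers are counted from the reactant at its lowest located minimum; unless something else is named they are given in electronic energy, in the gas phase, at ωB97M-V/def2-TZVP//B3LYP-D3(BJ)/def2-SVP. The calculation finds a barrier of 28.5 kcal/mol in electronic energy above the reactant at its lowest located minimum at ωB97M-V/def2-TZVP//B3LYP-D3(BJ)/def2-SVP in the gas phase.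

Now we keep the structures fixed and read across the levels. The barrier in electronic energy above the reactant at its lowest located minimum in the gas phase, always with the saddle point and the minima on both sides as optimised at B3LYP-D3(BJ)/def2-SVP, comes to 23.1 kcal/mol at B3LYP-D3(BJ)/def2-SVP, 23.1 kcal/mol at B3LYP/6-31G(d), 28.4 kcal/mol at M06-2X/def2-TZVP and 28.5 kcal/mol at ωB97M-V/def2-TZVP.

We take the shifts one at a time. For the first, set against B3LYP-D3(BJ)/def2-SVP, B3LYP/6-31G(d)//B3LYP-D3(BJ)/def2-SVP moves the barrier, counted from the reactant at its lowest located minimum, by 0.0 kcal/mol, which counts as about the same, both in electronic energy in the gas phase. For the second, set against B3LYP-D3(BJ)/def2-SVP, M06-2X/def2-TZVP//B3LYP-D3(BJ)/def2-SVP raises the barrier, counted from the reactant at its lowest located minimum, by 5.3 kcal/mol, both in electronic energy in the gas phase.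

One question remains for us: where does the step lead? The path closes with a reaction energy of 7.7 kcal/mol in electronic energy between the minima at the two ends of the path at B3LYP-D3(BJ)/def2-SVP in the gas phase. The step carries a reaction energy of 5.7 kcal/mol in electronic energy between the minima at the two ends of the path at ωB97M-V/def2-TZVP//B3LYP-D3(BJ)/def2-SVP in the gas phase.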